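Which groups sit on the reacting atoms of `N#C[C:8]1=[C:7](c2cccc(Cl)c2)[C@@H:6]2O[C@H:9]1[CH:4]=[CH:1]2>>N#C[C:8]#[C:7]c1cccc(Cl)c1.o1[cH:6][cH:1][cH:4][cH:9]1`? C8 carries the cyano group and C7 the aryl ring with its chlorine, and a double bond joins C7 to C8. C7 is bonded to the bridgehead C6, and C8 to the bridgehead C9. An oxygen links C6 and C9. C1 and C4, joined by a double bond, form the other bridge between them.

Which bonds change? C6-C7 and C9-C8 break. C6-C1 and C4-C9 gain double-bond character, C1-C4 drops to a single bond, and C8-C7 becomes a triple bond. What remains is the alkyne `N#CC#Cc1cccc(Cl)c1` and the furan `c1ccoc1`.

The step drawn here, read from left to right, is a retro-Diels-Alder loss of an alkyne from a 7-oxanorbornadiene to a furan.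

What would the structures lead one to expect? The forecaster reasoned that the two bridges should force poor angles at C6 and C9. It expected the furan ring and the conjugated alkyne to provide a strong pull. The forecaster thought that the cyano group and the aryl ring should stabilise the transition state at C7 and C8. The forecaster judged that turning a double bond into a triple bond and losing two single bonds should cost electronic energy. It concluded that the fragmentation would be uphill in electronic energy, and that these pulls should keep the reaction energy and the barrier in check.

How high is the barrier? The level is ωB97M-V/def2-TZVP//B3LYP-D3(BJ)/def2-SVP in the gas phase and the energies are given in electronic energy, unless something else is named; a barrier is counted from the reactant at its lowest located minimum. The bare climb to the saddle point comes to a barrier of 39.7 kcal/mol in electronic energy above the reactant at its lowest located minimum at ωB97M-V/def2-TZVP//B3LYP-D3(BJ)/def2-SVP in the gas phase. The blind forecast of 30.0 kcal/mol for the barrier in electronic energy above the reactant at its lowest located minimum at ωB97M-V/def2-TZVP//B3LYP-D3(BJ)/def2-SVP in the gas phase came out 9.7 kcal/mol too low.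

What do the other kinds of energy make of this climb? Zero-point energy is the vibrational energy that a molecule keeps even at absolute zero. With it included, the calculation arrives at a barrier of 37.3 kcal/mol in electronic energy with zero-point energy above the reactant at its lowest located minimum at ωB97M-V/def2-TZVP//B3LYP-D3(BJ)/def2-SVP in the gas phase. Enthalpy comes next, with a barrier of 37.9 kcal/mol in enthalpy above the reactant at its lowest located minimum at ωB97M-V/def2-TZVP//B3LYP-D3(BJ)/def2-SVP in the gas phase. The harmonic treatment of free energy yields a barrier of 36.4 kcal/mol in free energy (harmonic, 1 atm) above the reactant at its lowest located minimum at ωB97M-V/def2-TZVP//B3LYP-D3(BJ)/def2-SVP in the gas phase. The other standard state comes with a barrier of 36.4 kcal/mol in free energy (harmonic, 1 M) above the reactant at its lowest located minimum at ωB97M-V/def2-TZVP//B3LYP-D3(BJ)/def2-SVP in the gas phase. The treatment of the low modes brings a barrier of 36.7 kcal/mol in free energy (low modes after Grimme, 1 atm) above the reactant at its lowest located minimum at ωB97M-V/def2-TZVP//B3LYP-D3(BJ)/def2-SVP in the gas phase. Its counterpart in the other standard state is a barrier of 36.7 kcal/mol in free energy (low modes after Grimme, 1 M) above the reactant at its lowest located minimum at ωB97M-V/def2-TZVP//B3LYP-D3(BJ)/def2-SVP in the gas phase.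

From where is the count made? The minimum at the reactant end of the path is a starting point of its own, and from it the calculation has a barrier of 39.7 kcal/mol in electronic energy above the minimum at the reactant end of the path at ωB97M-V/def2-TZVP//B3LYP-D3(BJ)/def2-SVP in the gas phase.

Where does the step lead? The path closes with a 12.9 kcal/mol reaction energy in electronic energy between the minima at the two ends of the path at ωB97M-V/def2-TZVP//B3LYP-D3(BJ)/def2-SVP in the gas phase. The same two ends also carry a 6.9 kcal/mol reaction energy in electronic energy between the minima at the two ends of the path at B3LYP-D3(BJ)/def2-SVP in the gas phase. The products, once apart, come with an 18.1 kcal/mol reaction energy in electronic energy between the separate, relaxed molecules of the two sides at ωB97M-V/def2-TZVP//B3LYP-D3(BJ)/def2-SVP in the gas phase. The blind forecast of 8.0 kcal/mol for the reaction energy in electronic energy between the separate, relaxed molecules of the two sides at ωB97M-V/def2-TZVP//B3LYP-D3(BJ)/def2-SVP in the gas phase came out 10.1 kcal/mol too low.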